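`N#Cc1cccc([C:7]#[N+:3][O-:8])c1.FC(F)(F)[C:1]#[C:2]C(F)(F)F`

Two bonds have to be made here, C7-C1 and O8-C2, and you can read both of them straight off the reaction as drawn: `N#Cc1cccc([C:7]#[N+:3][O-:8])c1.FC(F)(F)[C:1]#[C:2]C(F)(F)F>>N#Cc1cccc(-[c:7]2[n:3][o:8][c:2](C(F)(F)F)[c:1]2C(F)(F)F)c1`. Go through that drawing with me and you will see that none of its bonds has to be cut outright. As drawn, from left to right, this step is a 1,3-dipolar cycloaddition of a nitrile oxide to an alkyne.

Take the left partner. C7 carries a benzene ring, and that ring has a cyano group in the meta position. C7 is triple-bonded to N3, N3 has a formal positive charge, and N3 is joined to O8, which has a formal negative charge. Now take the right partner. C1 and C2 are joined by a triple bond, and each of the two carries a trifluoromethyl group. On the right of the arrow you find C7 joined to C1 and O8 joined to C2, so a ring closes. Count the new ring of the drawn product and you get five atoms. Notice too that C7-N3 and C1-C2, drawn as triple bonds on the left, are ring bonds on the right, and that the benzene ring and its cyano group stay as they are in the drawing.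

You need two conventions for all that comes next. The setting, unless another is named: electronic energy, B3LYP-D3(BJ)/def2-SVP, the gas phase, with a barrier measured from the complex of the two partners. The bond orders are of Wiberg's kind, in the IAO basis and the charges are IAO charges.

Now walk along the path with your eye on C7-C1 and O8-C2. 2% of the way along the stretch of the path in which the bonds change, the electronic energy at B3LYP-D3(BJ)/def2-SVP in the gas phase lies 8.7 kcal/mol above the complex of the two partners; C7-C1 measures 2.61 Å (bond order 0.06), O8-C2 measures 2.43 Å (0.08).

With C7-C1 and O8-C2 in view, where does the transition state lie? The transition state comes at 29% of the stretch of the path in which the bonds change. With C7, C1, O8 and C2 at that place, how high is the barrier? The computed climb is a barrier of 12.4 kcal/mol at B3LYP-D3(BJ)/def2-SVP in the gas phase, in electronic energy, above the complex of the two partners. Right beside it stands a barrier of 13.7 kcal/mol at ωB97M-V/def2-TZVP//B3LYP-D3(BJ)/def2-SVP in the gas phase, in electronic energy, above the complex of the two partners.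

Counting C7-C1 and O8-C2 by bond order, is this transition state early or late? At the transition state the two forming bonds stand, on average, at 19% of their change in bond order; under 40% counts as early and over 60% as late, so it is early; the per cent of the stretch measures something else, the place on the way. Along the path the bonds change in one stage.

Go back to C7-C1 and O8-C2 at that saddle point. 29% of the way along the stretch of the path in which the bonds change, the electronic energy at B3LYP-D3(BJ)/def2-SVP in the gas phase lies 12.4 kcal/mol above the complex of the two partners; C7-C1 measures 2.29 Å (bond order 0.23), O8-C2 measures 2.19 Å (0.23).

The path goes on beyond the point at 29% of that stretch: the energy there is still 90.2 kcal/mol above the minimum at the product end of the path. The calculation gives a reaction energy of -77.8 kcal/mol at B3LYP-D3(BJ)/def2-SVP in the gas phase, in electronic energy, between the minima at the two ends of the path.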